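The question is which bonds have to be made and broken, between which labelled atoms, in the step `N#CC[C:6]1=[C:8](C(F)(F)F)[CH2:5][S:3](=O)(=O)[CH2:7]1>>N#CC[C:6]([C:8](C(F)(F)F)=[CH2:5])=[CH2:7].O=[S:3]=O`, and what stands on each side of it. As drawn, from left to right, this step is a cheletropic loss of sulfur dioxide from a 3-sulfolene to a diene. C5-S3 and C7-S3 break, and no bond forms between atoms that were apart in the reactant. C5-C8 rises to a double bond, C6-C7 rises to a double bond, and C8-C6 drops to a single bond. The reactant is a five-membered ring of one sulfur and four carbons. S3 carries two doubly bonded oxygens and stands between C5 and C7, each a methylene carbon with two hydrogens. C6 and C8 carry no hydrogen: C6 bears the cyanomethyl group and C8 bears the trifluoromethyl group. The product side holds two separate molecules. One is the open-chain diene `[CH2:7]=[C:6](CC#N)[C:8](=[CH2:5])C(F)(F)F`, a chain of four carbons with C5 and C7 as its methylene ends. The other is sulfur dioxide, `O=[S:3]=O`, with S3 bonded to two oxygens and to no carbon. By reaction energy is meant the difference between the separate, relaxed molecules of the two sides; the comparison is of electronic energies in the gas phase; the geometries come from B3LYP-D3(BJ)/def2-SVP and stay the same at both levels. At B3LYP-D3(BJ)/def2-SVP this step's reaction energy is 6.3 kcal/mol; at B3LYP-D3(BJ)/def2-TZVP it is 11.4 kcal/mol: the reaction energy shifts by +5.1 kcal/mol. Over 493 counted steps of this class, the shift has a median of +4.1 kcal/mol, eight of ten from +2.3 kcal/mol to +5.6 kcal/mol; this step is among those counted and lies inside that span. As to a further step of the class, the class's rule gives that step's reaction energy at B3LYP-D3(BJ)/def2-TZVP as the one at B3LYP-D3(BJ)/def2-SVP plus 4.1 kcal/mol; 1.8 kcal/mol is the margin (how far that span reaches from its median); what the margin covers is the shift's spread among the counted steps, not the error of either level. This step by the rule: 6.3 kcal/mol plus 4.1 kcal/mol comes to 10.4 kcal/mol; at B3LYP-D3(BJ)/def2-TZVP the calculation gives 11.4 kcal/mol; the two values lie 1.0 kcal/mol apart, inside the margin.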